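`c1coc([C@@:2]2([N+:8](=[O:5])[O-:4])CCCCC[CH2:7]2)c1`

Which bonds have to be made and broken, among H7-O4, H7-C7 and C2-N8, in `c1coc([C@@:2]2([N+:8](=[O:5])[O-:4])CCCCC[CH2:7]2)c1>>[O:5]=[N:8][OH:4].c1coc([C:2]2=[CH:7]CCCCC2)c1`? The step drawn here, read from left to right, is a five-centre loss of nitrous acid from a nitroalkane.

Start on the left, with the one molecule you have there. It is a saturated carbon ring of seven atoms, and C2 and C7 are neighbours in that ring. What sits on C2? It has no hydrogen; it carries a furan ring, joined through the furan carbon next to the furan oxygen, and a nitro group, joined through N8. In the nitro group as drawn, N8 bears the formal plus charge and O4 the formal minus charge. C7 is a ring methylene, and H7 is one of its two hydrogens.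

Now the right side: what do you find there? Two molecules. One is nitrous acid, `[O:5]=[N:8][OH:4]`, which holds N8, O4, O5 and H7. The other is `c1coc([C:2]2=[CH:7]CCCCC2)c1`, a cycloheptene with the furan ring on C2, one of its two alkene carbons.

Which bond is new? H7-O4 forms, on the oxygen that bore the formal minus charge. And which are gone? H7-C7 breaks, and C7 ends with one hydrogen. C2-N8 breaks, and that separates the nitrogen from the carbon ring. C7-C2 rises to a double bond. Both molecules on the right are drawn with no formal charges.

Throughout this class one molecule becomes two; energies, geometries and harmonic frequencies alike come from B3LYP-D3(BJ)/def2-SVP, gas phase; for both reaction energies the reactant side's energy is taken off the product side's: a difference between the separate, relaxed molecules of the two sides; each species counts as an ideal gas at 1 atm, 298.15 K. A correction of -16.0 kcal/mol leads from this step's reaction energy of 17.3 kcal/mol in electronic energy to 1.3 kcal/mol in free energy. One molecule ends as two, so vibration has turned into free motion: the entropy term alone comes to -12.9 kcal/mol; zero-point energy and thermal enthalpy make up the other -3.1 kcal/mol of the correction. Over 8,144 computed steps of every class in which one molecule becomes two (up to 24 non-hydrogen atoms), around a median of -15.1 kcal/mol, four in five of the corrections lie from -17.1 kcal/mol to -13.3 kcal/mol; a step of an unknown class can go by this: take 15.1 kcal/mol off its electronic reaction energy, give or take 2.0 kcal/mol. The margin is too narrow for some kinds of splitting, though, which take off about 18 kcal/mol. Among 66 counted steps of this class the median correction is -16.3 kcal/mol; -17.2 kcal/mol to -15.7 kcal/mol holds four in five; this step's own correction lies inside that range. To estimate the reaction energy in free energy of a further step of this class, take 16.3 kcal/mol off its electronic reaction energy and allow 0.9 kcal/mol, as far as that range reaches from the median; such a margin covers the correction alone and says nothing of how accurate either reaction energy is. Worked on this step, the rule by the count of molecules gives 2.2 kcal/mol; computed: 1.3 kcal/mol; 0.9 kcal/mol apart, inside the count's margin of 2.0 kcal/mol. By the class's rule the estimate is 17.3 kcal/mol less 16.3 kcal/mol, or 1.0 kcal/mol: a gap of 0.3 kcal/mol to the computed 1.3 kcal/mol, inside that rule's margin of 0.9 kcal/mol; on this step the class's rule is the closer of the two. On the same geometries the more reliable ωB97M-V/def2-TZVP gives this step an electronic reaction energy of +13.6 kcal/mol. In free energy that makes -2.4 kcal/mol, which is downhill, not uphill.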